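What can be read off the drawing before any number is asked for? The reactant `C[C:2]1(C)[CH:6]=[C:5](N)[C@@H:4]1O` is a ring of four carbon atoms: C2, C6, C5 and C4. C2 bears two methyl groups. C4 bears a hydroxyl group and a hydrogen. C5 bears an amino group, and C6 bears a hydrogen only. The one double bond of the ring lies between C5 and C6.

What has to change to reach the product `C[C:2](C)=[CH:6]/[C:5](N)=[CH:4]\O`? The ring is gone there, and the four carbons stand in an open chain. C2-C4 breaks. C5-C6 drops to a single bond. C2-C6 rises to a double bond, and C5-C4 rises to a double bond as well. All four reacting atoms belong to the ring itself, so the transition state is a ring of four atoms.

What would one expect from this alone? The forecaster reasoned that the hydroxyl group on one carbon of the breaking bond would matter above all. It reasoned that a lone pair of that oxygen could mix with the orbital developing as the bond stretches, and that this should bring the barrier down markedly. The two methyl groups were expected to change almost nothing. The forecaster thought the amino group would feed into the new double bond next to it, and that this should trim the barrier further. For the geometry, the forecaster pictured a breaking bond that would be stretched substantially but not entirely parted.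

The geometry is the thing to check at once. How long is the breaking bond at the saddle point? The calculation gives C2-C4 at 2.26 Å at the transition state. On that distance: the forecast of 2.15 Å for C2-C4 came out 0.11 Å too short, which counts as a hit.

A length alone does not say how much bonding remains, and for that a definition is needed: the bond orders are of Wiberg's kind, in the IAO basis and the charges are IAO charges, at B3LYP-D3(BJ)/def2-SVP on the data set's geometries. The calculation gives a C2-C4 bond order of 0.48 at the transition state, and C2-C4 has made 52% of its change in bond order. What of the other three bonds of the ring? The same picture shows a C5-C4 bond order of 1.25, a C5-C6 bond order of 1.47 and a C2-C6 bond order of 1.32. Does charge pile up on either carbon of the breaking bond? The calculation finds C4 with a charge of -0.02 e and C2 with a charge of 0.08 e. On which side the saddle point looks like: this is a central transition state.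

Only now the energies, and a convention has to come in front of them: energies are given in electronic energy at B3LYP-D3/TZVP in the gas phase, unless something else is named, and a barrier is counted from the reactant as the data set optimised it on its own. The RGD1 data set gives the energies, at B3LYP-D3/TZVP; ours, on the set's geometries, are the bond orders and charges, at B3LYP-D3(BJ)/def2-SVP; the set assigned the saddle point to this reaction with a trained classifier, and it reports no path followed from it at a DFT level. The data set lists this step in the opposite direction: the side told here as the reactant is the one that it lists as the product, and the barrier told here is counted from the data set's own energies of the saddle point and of that side.

How high is the climb? The calculation gives a barrier of 41.9 kcal/mol in electronic energy at B3LYP-D3/TZVP in the gas phase (above the reactant as the data set optimised it on its own). On the barrier: the blind forecast of 24.0 kcal/mol for the barrier in electronic energy at B3LYP-D3/TZVP in the gas phase (above the reactant as the data set optimised it on its own) came out 17.9 kcal/mol too low.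

How do the two sides compare? The calculation gives a reaction energy in electronic energy at B3LYP-D3/TZVP in the gas phase (between the molecules of the two sides, each as the data set optimised it on its own) that comes to -6.4 kcal/mol. And what does closing the ring again cost? For the way back the calculation gives a reverse barrier in electronic energy at B3LYP-D3/TZVP in the gas phase (above the product as the data set optimised it on its own) that comes to 48.3 kcal/mol.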